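`[H]/N=C/[C:7](C)=[CH:5]/[NH2:3]`

Student: How high is the barrier for this hydrogen shift, and what does each level of theory give for it?

Tutor: Start with the bonds. C5-H5 breaks and C7-H5 forms: the hydrogen H5 leaves C5 and lands on the neighbouring carbon C7. You can read this off the labelled reaction, `[H]/N=C/[C:7](C)=[CH:5]/[NH2:3]>>[H]/N=C/[CH:7](C)[C-:5]=[NH2+:3]`. In the reactant `[H]/N=C/[C:7](C)=[CH:5]/[NH2:3]`, C5 carries H5 and the amino nitrogen N3, and C7 carries the methyl group and the carbon of the imine group. C7-C5 drops to a single bond, and N3-C5 rises to a double bond. In the product `[H]/N=C/[CH:7](C)[C-:5]=[NH2+:3]`, C5 is drawn with a negative formal charge and N3 with a positive one, while C7 now holds four single bonds.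

At the saddle point, C5, C7 and H5 make a three-membered ring of reacting atoms, and N3 lies outside that ring, joined to it through N3-C5.

Now the bookkeeping, which matters for everything that comes next. In what I quote, the level is B3LYP-D3(BJ)/def2-SVP in the gas phase and the energies are given in electronic energy, unless something else is named; a barrier is counted from the minimum at the reactant end of the path. The saddle point and the minima on both sides were optimised there, and the other levels are single points on those structures.

What is open, then? How high does H5 have to be carried on its way between the two carbons? What does each of the other levels give for that same climb? And what is the dispersion term's part in it?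

Take the barriers as the names of the levels suggest, the geometry's own level at the head of the list: with the saddle point and the minima on both sides kept as optimised at B3LYP-D3(BJ)/def2-SVP, the barrier in electronic energy above the minimum at the reactant end of the path in the gas phase comes to 64.6 kcal/mol at B3LYP-D3(BJ)/def2-SVP, 64.4 kcal/mol at B3LYP/def2-SVP, 63.5 kcal/mol at M06-2X/def2-TZVP and 62.0 kcal/mol at ωB97M-V/def2-TZVP.

The reaction energies deserve a paragraph of their own. For the geometry's own level the calculation finds a reaction energy of 43.6 kcal/mol in electronic energy between the minima at the two ends of the path at B3LYP-D3(BJ)/def2-SVP in the gas phase. Leaving the dispersion term out yields a reaction energy of 43.8 kcal/mol in electronic energy between the minima at the two ends of the path at B3LYP/def2-SVP//B3LYP-D3(BJ)/def2-SVP in the gas phase. The next single point comes out as a reaction energy of 41.3 kcal/mol in electronic energy between the minima at the two ends of the path at M06-2X/def2-TZVP//B3LYP-D3(BJ)/def2-SVP in the gas phase. The remaining one has a reaction energy of 38.8 kcal/mol in electronic energy between the minima at the two ends of the path at ωB97M-V/def2-TZVP//B3LYP-D3(BJ)/def2-SVP in the gas phase.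

Only now the shifts in the barrier, in the same sequence of levels. As for dispersion, at B3LYP-D3(BJ)/def2-SVP, in electronic energy, the D3(BJ) dispersion term moves the barrier, counted from the minimum at the reactant end of the path, by 0.2 kcal/mol, which counts as about the same. Set against B3LYP-D3(BJ)/def2-SVP, M06-2X/def2-TZVP//B3LYP-D3(BJ)/def2-SVP lowers the barrier, counted from the minimum at the reactant end of the path, by 1.1 kcal/mol, both in electronic energy in the gas phase. Set against B3LYP-D3(BJ)/def2-SVP, ωB97M-V/def2-TZVP//B3LYP-D3(BJ)/def2-SVP lowers the barrier, counted from the minimum at the reactant end of the path, by 2.6 kcal/mol, both in electronic energy in the gas phase.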